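Bonds to make and break, by atom label, read off this drawing: `CC[C:7](=[O:2])[N-:9][N+:6]#[C:5]c1ccccc1>>CC[c:7]1[o:2][c:5](-c2ccccc2)[n:6][n:9]1`. As drawn, from left to right, this step is a ring closure of an N-acyl nitrile imine to a 1,3,4-oxadiazole. C5-O2 is the one bond that forms, and the drawing has none that breaks. The reactant is an open chain of five atoms in the order O2, C7, N9, N6, C5, with C5 and O2 as its two ends. O2 is the carbonyl oxygen on C7. C7 also carries the ethyl group and is bonded to N9, which has the formal negative charge. N6 has the formal positive charge and a triple bond to C5, and C5 carries the phenyl group. The product is a five-membered ring of these same atoms. Writing that ring with localised bonds, C7-O2 drops to a single bond. N9-C7 rises to a double bond. C5-N6, a triple bond in the reactant, is a double bond in that form. The product has no formal charge on N9 or N6. Barriers are told in electronic energy, at B3LYP-D3(BJ)/def2-SVP; the zero of every barrier is the reactant at its lowest located minimum; the geometries are those optimised in the gas phase, and a solvent model enters by single-point energies on them. This step's barrier is 6.5 kcal/mol in the gas phase and 7.2 kcal/mol in a conductor-like polarizable continuum model of toluene, a shift of +0.7 kcal/mol with the change of medium. With 134 steps of this class counted, the median shift of the barrier is +0.8 kcal/mol; eight of ten lie between +0.3 kcal/mol and +1.0 kcal/mol; this step is one of the counted; it lies within that span. When a further step of the class is taken up, add 0.8 kcal/mol to the value in the gas phase, and the result estimates that step's barrier in the conductor-like model of toluene, in most cases within 0.5 kcal/mol (so far does the span reach from its median); what the margin covers is the shift's spread among the counted steps, not a model's error; more than half of the median shift is margin here (0.5 kcal/mol of 0.8 kcal/mol): the direction carries to a further step, the size much less so. Worked through for this step, 6.5 kcal/mol plus 0.8 kcal/mol equals 7.3 kcal/mol; the barrier computed in the conductor-like model of toluene is 7.2 kcal/mol; the two lie 0.1 kcal/mol apart, inside the margin; the barrier in the gas phase, left as it is, lies 0.7 kcal/mol from the value computed in the conductor-like model of toluene.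

How often such an estimate holds was counted on some computed cases of the class; for further cases it may hold less often.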